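Which groups sit at the reacting atoms? Drawn in full, the step is `CC[S:6]([CH2:7][CH3:1])=[N:3]C(=O)C(C)C>>[CH2:1]=[CH2:7].CC[S:6][NH:3]C(=O)C(C)C`. Sulfur S6 carries two ethyl groups and a double bond to N3. N3 carries an isobutyryl group, whose carbonyl carbon is bonded directly to the nitrogen. C7 is the methylene of one ethyl group and is bonded to S6; C1 is the methyl end of that same ethyl group and bears H1.

As drawn, from left to right, this step is a syn elimination of a sulfilimine over five centres, the nitrogen taking the beta hydrogen, giving an alkene and a sulfenamide.

What stands on the product side? There are two molecules: ethene `[CH2:1]=[CH2:7]`, made up of C1 and C7, each with two hydrogens, and the sulfenamide `CC[S:6][NH:3]C(=O)C(C)C`. In the sulfenamide, S6 carries the other ethyl group and a single bond to N3, and N3 bears the former H1 and the isobutyryl group.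

Which bonds are new and which are gone? H1-N3 is the new bond, made as H1 passes from C1 to nitrogen. H1-C1 is gone, and C7-S6 is gone. C1-C7 rises to a double bond. The sulfur-nitrogen bond is drawn double in the reactant and single in the sulfenamide. No formal charge is drawn on either side.

A reaction energy is the difference between the separate, relaxed molecules of the two sides; both levels are run on one set of geometries, from B3LYP-D3(BJ)/def2-SVP; the comparison is of electronic energies in the gas phase.

This step's reaction energy is -0.3 kcal/mol at B3LYP-D3(BJ)/def2-SVP and 3.8 kcal/mol at ωB97M-V/def2-TZVP: a shift of +4.1 kcal/mol; so the reaction energy changes sign with the level.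

For this class (95 counted steps), shifts run from +3.8 kcal/mol to +5.8 kcal/mol in eight cases of ten, with a median of +4.6 kcal/mol; this step is among those counted and lies inside that span.

On a further step of the class, its reaction energy at B3LYP-D3(BJ)/def2-SVP plus 4.6 kcal/mol stands for the one at ωB97M-V/def2-TZVP, usually to within 1.2 kcal/mol (how far that span reaches from its median); that margin is on the change of level alone.

For this step the rule yields -0.3 kcal/mol plus 4.6 kcal/mol, that is 4.3 kcal/mol; the value computed at ωB97M-V/def2-TZVP is 3.8 kcal/mol, a gap of 0.5 kcal/mol, inside the margin; taken over unchanged, the value at B3LYP-D3(BJ)/def2-SVP would lie 4.1 kcal/mol from the one at ωB97M-V/def2-TZVP.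

How often such an estimate holds was counted on some computed cases of the class; for further cases it may hold less often.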